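Notes to self on the azide plus alkene ring closure. On seeing the structures, the forecaster thought of a cycloaddition in which a three-nitrogen unit adds across a terminal double bond in a single event. The forecaster reasoned that the methylene end of the alkene would be the easier carbon to reach, and that the carbon carrying the methyl and ethyl groups would be harder to approach. The bond to the methylene carbon was therefore expected to be the shorter of the two new bonds at the saddle point, and the bond to the fully substituted carbon was expected to be the longer one. The forecaster argued that the cyanomethyl group should make the azide a better acceptor of electrons, and that the two alkyl groups should make the methylene carbon nucleophilic. Positive character building at the substituted carbon was expected to be stabilised by those alkyl groups, which should keep the barrier from getting out of hand. The forecaster also thought that azides add slowly to alkenes lacking any activation, so it expected a barrier of middling height. As for position, the forecaster assumed that a cycloaddition with two forming bonds and no great release of energy should have its transition state about midway along the path, and the guess was central.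

Now the structures themselves, so I can find this again. The full reaction is `N#CC[N:2]=[N+:5]=[N-:4].CC[C:8](C)=[CH2:7]>>CC[C@@:8]1(C)[N:2](CC#N)[N:5]=[N:4][CH2:7]1`. To fix the names, partner A is `N#CC[N:2]=[N+:5]=[N-:4]`, which bears N2, N4 and N5, and partner B is `[CH2:7]=[C:8](C)CC`, which bears C7 and C8. N2 carries the cyanomethyl group, N5 is the middle nitrogen and N4 is the terminal one. C8 carries the methyl and the ethyl group, and C7 is the methylene end. N2-C8 forms and N4-C7 forms, so a ring closes. The product `CC[C@:8]1(C)[CH2:7][N:4]=[N:5][N:2]1CC#N` holds a five-membered ring made of three nitrogens and two carbons. C8-C7 and N2-N5 each drop to a single bond in the drawn product.

Geometry comes next. On the overall course, the path runs in one stage. At the saddle point the reacting atoms form a ring of five atoms. The optimised structure has N2-C8 measuring 2.25 Å at the transition state. On that distance, the forecast of 2.35 Å for N2-C8 is 0.10 Å longer than the calculated value and counts as a hit. The other new contact shows up as N4-C7 measuring 2.11 Å. The forecast of 2.15 Å for N4-C7 is 0.04 Å longer than the calculated value and counts as a hit. For reference, the finished ring has N2-C8 measuring 1.49 Å at the product end of the path and N4-C7 measuring 1.48 Å.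

How far have the bonds come at that point? A convention is needed here: by bond order is meant the Wiberg bond order in the IAO basis, by charge the IAO charge, at B3LYP-D3(BJ)/def2-SVP. In these terms N2-C8 has made 28% of its change in bond order at the transition state, and N4-C7 has made 38% of its change in bond order. Across both, the two forming bonds have made 33% of their change in bond order on average. The calculation also assigns a synchronicity of 0.85 at the transition state. Where the saddle point sits on the path is the question that these shares lead to: the blind forecast that the transition state would be central does not hold: the transition state is early.

A note on electron flow between the two molecules. On the orbital side, the gap from the HOMO of partner B to the LUMO of partner A at B3LYP-D3(BJ)/def2-SVP, 5.1 eV, is smaller than the gap from the HOMO of partner A to the LUMO of partner B at B3LYP-D3(BJ)/def2-SVP, 8.4 eV. At the saddle point partner A has taken up 0.13 e of charge at the transition state.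

Energies come at the end. The convention for them: what follows is electronic energy at ωB97M-V/def2-TZVP on geometries from B3LYP-D3(BJ)/def2-SVP in the gas phase wherever nothing else is named, with each barrier counted from the complex of the two partners. Splitting the climb into parts, the electronic distortion energy of partner A at B3LYP-D3(BJ)/def2-SVP in the gas phase, 21.4 kcal/mol, is larger than that of partner B, 7.9 kcal/mol. Set against these costs is an electronic interaction energy of -17.5 kcal/mol between the two distorted partners at the transition state at B3LYP-D3(BJ)/def2-SVP in the gas phase. From the other starting point the calculation reports a barrier of 11.9 kcal/mol in electronic energy above the separated molecules at B3LYP-D3(BJ)/def2-SVP in the gas phase. The whole step ends with a reaction energy in electronic energy between the minima at the two ends of the path at ωB97M-V/def2-TZVP//B3LYP-D3(BJ)/def2-SVP in the gas phase that comes to -28.1 kcal/mol. At this level, the step releases more energy than the forecaster assumed. The number I want to remember for the climb is a barrier of 22.8 kcal/mol in electronic energy above the complex of the two partners at ωB97M-V/def2-TZVP//B3LYP-D3(BJ)/def2-SVP in the gas phase. Regarding that height, the blind forecast of 22.0 kcal/mol for the barrier in electronic energy above the complex of the two partners at ωB97M-V/def2-TZVP//B3LYP-D3(BJ)/def2-SVP in the gas phase lies 0.8 kcal/mol under the calculated value and counts as a hit.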